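Let us put the step on the board: `n1cn(C)c(c1)[C@H](OCc1c[c:8](nc(Cl)c1)[Cl:2])c1cc(-c2ccccc2C)c(C#N)cc1.c1n[n-:5]cc1>>c1(cc(c(C#N)cc1)-c1ccccc1C)[C@H](c1n(cnc1)C)OCc1cc(Cl)n[c:8](-[n:5]2nccc2)c1.[Cl-:2]`. Seeing these structures, the forecaster thought of the pyrazolide as a well-stabilised, delocalised anion and so as a moderate nucleophile. The step is an attack by an anion at an aromatic carbon that bears a halogen. We read the drawing plainly: C8 sits next to the ring nitrogen and bears Cl2, and N5 is a nitrogen of the pyrazolide. C8-N5 forms and C8-Cl2 breaks.

The forecaster judged the ring to have only one aza activator plus a halogen, with no nitro group. It judged chloride a decent leaving group. In the gas phase the naked anion should bind strongly to the large polar substrate through carbon-hydrogen contacts. That binding should be partly given up with charge funnelled onto the ring, and disturbing the ring's pi system should add to the cost. The forecaster expected the charge to stay delocalised at the saddle point, and it reasoned that this would keep the barrier in check.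

For the geometry, the forecaster pictured a fairly central transition state, with the new bond slightly late for a weak nucleophile. C8-N5 should be well formed there but long. C8-Cl2 should be clearly stretched, and the departing chloride should take up charge. C8 should pyramidalise.

Now we turn to the calculation. The energies and structures come from a neural network potential named OrbMol v2. Throughout, barriers count from the complex of both partners, in gas-phase free energy (298 K, 1 atm, low modes treated after Grimme).

How high does the step stand? The computation shows a barrier of 10.8 kcal/mol. The blind forecast of 18.0 kcal/mol for the barrier lies 7.2 kcal/mol over the calculated value. For the step as a whole we write down a -32.5 kcal/mol reaction energy from one end of the path to the other, where the products remain together as one complex. The barrier starts from one conformer and arrangement of the partners, and a lower one is not ruled out.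

Next we look at the two changing bonds. One note for the board: charges and Wiberg bond orders stem from GFN2-xTB.

Take the carbon-chlorine bond. The reactant has C8-Cl2 measuring 1.74 Å at the reactant end, and the saddle point has C8-Cl2 measuring 1.78 Å at the saddle. The forecast of 2.05 Å for C8-Cl2 is 0.27 Å longer than the calculated value. We also write down a bond order of 0.92 for C8-Cl2.

The new bond comes next. In the product we find C8-N5 measuring 1.41 Å at the product end. At the transition state we find a bond order of 0.40 for C8-N5 in the transition state, with C8-N5 of length 1.97 Å at the saddle. The guess of 1.85 Å for C8-N5 is 0.12 Å shorter than the calculated value. The potential mimics ωB97M-V with def2-TZVPD. To match DFT on steps of this kind, the energy of the saddle point was lowered by three tenths of a kcal/mol.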